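`COC(=O)C[N+:8](=[CH2:6])[O-:2].FC(F)(F)C(F)(F)[CH:1]=[CH2:5]`

Two bonds have to be made, C6-C5 and O2-C1, in `COC(=O)C[N+:8](=[CH2:6])[O-:2].FC(F)(F)C(F)(F)[CH:1]=[CH2:5]>>COC(=O)C[N:8]1[CH2:6][CH2:5][C@H:1](C(F)(F)C(F)(F)F)[O:2]1`. No bond is drawn as breaking outright; C6-N8 drops to a single bond, and C5-C1 drops to a single bond. As drawn, from left to right, this step is a 1,3-dipolar cycloaddition of a nitrone to an alkene. In the nitrone, C6 is a methylene end double-bonded to N8, and N8 carries the formal positive charge, the oxygen O2 with the formal negative charge, and a methylene group that leads on to the methyl ester. In the alkene, C5 is the terminal methylene and C1 bears the pentafluoroethyl group. Closing both new bonds joins N8, C6, C5, C1 and O2 into a five-membered ring, and the product is drawn with no formal charges.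

The saddle point of this step and the minima on both sides were optimised at B3LYP-D3(BJ)/def2-SVP. At the saddle point the reacting atoms form a ring of five atoms, and its shape is exo, with the pentafluoroethyl group as the reference group. Every other level is a single point on those optimised structures. How high is the barrier at the level of the optimisation? What barrier comes out at M06-2X/6-31G(d), and what at M06-2X/def2-TZVP? What reaction energy belongs to each level?

Unless something else is named, an energy here is an electronic energy at B3LYP-D3(BJ)/def2-SVP in the gas phase and a barrier is counted from the separated molecules. The optimised saddle point carries a 2.4 kcal/mol barrier above the separated molecules, in electronic energy at B3LYP-D3(BJ)/def2-SVP in the gas phase. The first single point gives a 4.4 kcal/mol barrier above the separated molecules, in electronic energy at M06-2X/6-31G(d)//B3LYP-D3(BJ)/def2-SVP in the gas phase. The remaining single point gives a 10.5 kcal/mol barrier above the separated molecules, in electronic energy at M06-2X/def2-TZVP//B3LYP-D3(BJ)/def2-SVP in the gas phase.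

Now the whole step, from the two separate molecules to the ring. The optimised minima give a reaction energy of -36.2 kcal/mol between the separate, relaxed molecules of the two sides, in electronic energy at B3LYP-D3(BJ)/def2-SVP in the gas phase. The next single point gives a reaction energy of -46.5 kcal/mol between the separate, relaxed molecules of the two sides, in electronic energy at M06-2X/6-31G(d)//B3LYP-D3(BJ)/def2-SVP in the gas phase. The remaining one gives a reaction energy of -36.7 kcal/mol between the separate, relaxed molecules of the two sides, in electronic energy at M06-2X/def2-TZVP//B3LYP-D3(BJ)/def2-SVP in the gas phase.

Now the shift of the barrier at each level, in the same order. With B3LYP-D3(BJ)/def2-SVP as the reference, M06-2X/6-31G(d)//B3LYP-D3(BJ)/def2-SVP gives a barrier, counted from the separated molecules, that is 2.0 kcal/mol higher, in electronic energy in the gas phase. Then, with B3LYP-D3(BJ)/def2-SVP as the reference, M06-2X/def2-TZVP//B3LYP-D3(BJ)/def2-SVP gives a barrier, counted from the separated molecules, that is 8.1 kcal/mol higher, in electronic energy in the gas phase.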